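Which groups sit on the reacting atoms of `N#CC[N:3]=[N+:4]=[N-:6].c1cncc([C:7]#[CH:9])c1>>N#CC[n:3]1[n:4][n:6][cH:9][c:7]1-c1cccnc1`? As drawn, from left to right, this step is a 1,3-dipolar cycloaddition of an azide to an alkyne.

What is the azide here? It is `N#CC[N:3]=[N+:4]=[N-:6]`, a chain of three nitrogens, N3, N4 and N6. N3 carries a methylene group, and that methylene carries a cyano group. As drawn, N4 holds the positive formal charge and N6, the end of the chain, holds the negative one.

What is the alkyne? It is `[CH:9]#[C:7]c1cccnc1`, with a triple bond between C7 and C9. C7 bears a pyridine ring, attached through the ring carbon one atom removed from the ring nitrogen. C9 is the terminal carbon and bears a hydrogen.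

What stands on the product side? It is `N#CCn1nncc1-c1cccnc1`, one neutral molecule built on a five-membered triazole ring.

Which bonds are new? Two bonds form, N3-C7 and N6-C9. The nitrogen with the methylene group joins the carbon with the pyridine ring, and the end of the nitrogen chain joins the terminal carbon.

Which bonds are gone? As drawn, none breaks. C7-C9, a triple bond in the alkyne, stands as a ring bond in the product. N4-N6, drawn double in the azide, also stands as a ring bond there. The formal charges on N4 and N6 are absent from the product.

For both reaction energies the reactant side's energy is taken off the product side's: a difference between the separate, relaxed molecules of the two sides; the level is B3LYP-D3(BJ)/def2-SVP in the gas phase, for geometries and harmonic frequencies too; throughout this class two molecules become one; 298.15 K, every species an ideal gas at 1 atm. A correction of +18.9 kcal/mol leads from this step's reaction energy of -73.4 kcal/mol in electronic energy to -54.5 kcal/mol in free energy.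

Two molecules end as one, so free motion has turned into vibration: the entropy term alone comes to +15.1 kcal/mol; the rest of the correction, +3.8 kcal/mol, is zero-point energy and thermal enthalpy.

Leaving the class aside and counting all 22,021 computed steps in which two molecules become one, none larger than 28 non-hydrogen atoms, around a median of +18.1 kcal/mol, four in five of the corrections lie from +16.1 kcal/mol to +19.7 kcal/mol; a step of an unknown class can go by this: add 18.1 kcal/mol to its electronic reaction energy, give or take 2.0 kcal/mol. The margin is too narrow for some kinds of joining, though, whose correction is only about 15 kcal/mol.

For the 427 steps counted in this class alone the correction has a median of +18.3 kcal/mol and spans +16.9 kcal/mol to +19.8 kcal/mol in four cases of five; the step told here stands inside that range.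

The reaction energy in free energy of a further step of this class is estimated by its electronic reaction energy plus 18.3 kcal/mol, the margin being 1.5 kcal/mol, that range's farthest reach from its median; a margin here is on the correction alone, not on the reaction energy's own accuracy.

This step by the coarser rule: -55.3 kcal/mol, against -54.5 kcal/mol from the calculation, a gap of 0.8 kcal/mol, inside that rule's margin of 2.0 kcal/mol.

The class's rule, worked likewise: -73.4 kcal/mol plus 18.3 kcal/mol gives -55.1 kcal/mol, 0.6 kcal/mol from the computed -54.5 kcal/mol, inside the class's margin of 1.5 kcal/mol; on this step the class's rule is the closer of the two.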